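How do the bonds change in `CC(C)/[CH:6]=[S+:4]/[O-:9].C[C:3](C(F)F)=[CH2:2]>>CC(C)[C@@H:6]1[S:4][O:9][C@:3](C)(C(F)F)[CH2:2]1`, and how high is the barrier of this step?

Start with the ring of five atoms at the transition state: C6, S4, O9, C3 and C2, closing back on C6. Three of these atoms come from `CC(C)/[CH:6]=[S+:4]/[O-:9]` and form a chain. C6 carries one hydrogen and the isopropyl group and is double-bonded to S4, which bears a formal positive charge. S4 also carries O9, which bears a formal negative charge. The other two atoms come from the alkene `[CH2:2]=[C:3](C)C(F)F`. C2 is its methylene end, and C3 is the other end of the carbon-carbon double bond, carrying a methyl group and a difluoromethyl group.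

Now read across the arrow. Two bonds form, and none is drawn as broken. C6-C2 joins the carbon end of the chain to the methylene end of the alkene. O9-C3 joins the oxygen end of the chain to the carbon that holds the methyl and difluoromethyl groups. C6-S4 drops to a single bond, and C2-C3 drops to a single bond. S4 keeps both of its neighbours, C6 and O9, and the two formal charges are gone in the product `CC(C)[C@H:6]1[CH2:2][C@@:3](C)(C(F)F)[O:9][S:4]1`. That product is a neutral five-membered ring of one sulfur, one oxygen and three carbons, with stereocentres at C6 and C3. The transition state of this step is exo.

That leaves the height of the barrier.

No structure was relaxed in a solvent: each number there rests on single points at the gas-phase geometries and is set against the gas phase; energies are electronic, at B3LYP-D3(BJ)/def2-SVP, the barrier counted from the complex of the two partners; 0.5 kcal/mol or less counts as about the same.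

For this exo transition state the calculation finds a barrier of 13.0 kcal/mol in the gas phase. Endo and exo go by the alkene's methyl group here, and not by its difluoromethyl group.

With the conductor-like model, acetonitrile raises the barrier by 0.3 kcal/mol; toluene raises it by 0.2 kcal/mol: both count as about the same as in the gas phase.

With SMD, acetonitrile lowers the barrier by 0.1 kcal/mol; toluene raises it by 0.1 kcal/mol: both count as about the same as in the gas phase.

Which of the two continuum models is used, the conductor-like one or SMD, moves the barrier by no more than 0.5 kcal/mol for either solvent.

The charges are IAO charges.

The labelled atoms are C6, S4 and O9 of the chain and C2 and C3 of the alkene; at them C6-C2 and O9-C3 form, while C6-S4 and C2-C3 drop to single bonds.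

The labelled atoms bear 0.33 e less charge, whatever its sign, at the transition state than at the reactant end of the path.

Of every 100 steps computed alike whose labelled atoms bear over 0.10 e less charge, signs aside, at the transition state, acetonitrile in the conductor-like model lowers the barrier in 31, leaves it about the same in 36 and raises it in 33: this step is one of the 36 with about the same barrier; in SMD acetonitrile leaves this step's barrier about the same. A basis as small as def2-SVP describes oxidised sulfur poorly. B3LYP-D3(BJ)/def2-SVP puts this step's gas-phase barrier too low: on the same geometries ωB97M-V/def2-TZVP gives 21.0 kcal/mol.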